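`C[C:9](C)(c1ccoc1)[c:4]1[n:3][o:6][c:7](=O)[o:1]1`

Student: Which atoms change partners in this step, and what does the calculation make of it?

Tutor: Begin at C9, which carries two methyl groups and a furan ring, and whose fourth bond runs to C4 of a five-membered ring: `C[C:9](C)(c1ccoc1)[c:4]1[n:3][o:6][c:7](=O)[o:1]1>>C[C:9](C)(c1ccoc1)[N:3]=[C:4]=[O:1].O=[C:7]=[O:6]`. As drawn, from left to right, this step is a loss of carbon dioxide from a dioxazolone to an isocyanate (the Lossen type). Walk round that ring on the left. C4 is bonded to C9, doubly to N3 and singly to O1. N3 is bonded to O6, O6 to C7, and C7 closes the ring to O1 and carries a carbonyl oxygen outside the ring. On the right stand two separate molecules. One is the isocyanate, in which N3 stands between C9 and C4, and C4 ends in O1. The other is carbon dioxide, built from C7, O6 and the carbonyl oxygen. One bond is new on the product side: C9-N3 forms. Three bonds are gone: C9-C4 breaks, N3-O6 breaks and C7-O1 breaks. C9 passes from C4 to N3. C4-O1 rises to a double bond, and O6-C7 rises to a double bond.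

A reaction energy is the difference between the separate, relaxed molecules of the two sides; the energies are electronic, in the gas phase; only the level of the energy changes: the geometries are those of B3LYP-D3(BJ)/def2-SVP. At B3LYP/def2-SVP this step's reaction energy is -45.3 kcal/mol; at B3LYP-D3(BJ)/def2-SVP it is -41.2 kcal/mol: a shift of +4.1 kcal/mol. In this class, with 256 steps counted, the median shift is +3.5 kcal/mol, with eight of ten between +3.2 kcal/mol and +4.2 kcal/mol; this step is among those counted and lies inside that span. For a further step of this class, add 3.5 kcal/mol to its reaction energy at B3LYP/def2-SVP to estimate the one at B3LYP-D3(BJ)/def2-SVP, allowing 0.7 kcal/mol, that span's farthest reach from its median; what the margin covers is the shift's spread among the counted steps, not the error of either level. For this step the rule yields -45.3 kcal/mol plus 3.5 kcal/mol, that is -41.8 kcal/mol; at B3LYP-D3(BJ)/def2-SVP the calculation gives -41.2 kcal/mol, a gap of 0.6 kcal/mol, inside the margin.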